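The bonds to make and break in `C/[N:2]=[CH:3]/[C:1](Cl)=[C:5](/C)[CH3:8]>>C[NH:2]/[CH:3]=[C:1](/Cl)[C:5](C)=[CH2:8]`: H8-N2 forms, H8-C8 breaks. That is the hydrogen moving from C8 over to N2. The rest of the drawing is bookkeeping along the chain N2, C3, C1, C5, C8. C3-N2 drops to a single bond, C1-C3 rises to a double bond, C5-C1 drops to a single bond, and C8-C5 rises to a double bond. The chlorine stays on C1, one methyl group stays on N2, and another stays on C5. C8 starts as a methyl carbon and ends as a methylene end, while N2 starts with no hydrogen and ends with one.

The step drawn here, read from left to right, is a [1,5] sigmatropic shift of hydrogen from a methyl group, cis to the imine carbon and facing the lone pair of nitrogen, to the nitrogen of a 1-azadiene, giving a dienamine.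

Open questions for later me: how high is the saddle point between these two ends? What does "the barrier" mean once one saddle point carries several numbers? How far does the number move with the method, and how far with a continuum medium? Where does the step end up relative to the reactant?

Convention for these notes: read every energy as electronic energy at ωB97M-V/def2-TZVP on geometries from B3LYP-D3(BJ)/def2-SVP in the gas phase unless the sentence names something else, and every barrier as measured from the reactant at its lowest located minimum. On that footing, the step carries a barrier of 30.0 kcal/mol in electronic energy above the reactant at its lowest located minimum at ωB97M-V/def2-TZVP//B3LYP-D3(BJ)/def2-SVP in the gas phase.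

Now the same saddle point and the same two minima, with the energy evaluated by other methods. Keeping the structures of the saddle point and of the minima on both sides as B3LYP-D3(BJ)/def2-SVP gave them, the barrier in electronic energy above the reactant at its lowest located minimum in the gas phase is 26.2 kcal/mol at B3LYP-D3(BJ)/def2-SVP, 27.6 kcal/mol at B3LYP-D3(BJ)/def2-TZVP, 29.3 kcal/mol at M06-2X/6-311+G(d,p), 29.1 kcal/mol at ωB97X-D/def2-TZVP and 30.0 kcal/mol at ωB97M-V/def2-TZVP.

It helps to write each shift against the method that made the geometries. To begin, in electronic energy in the gas phase, the change from B3LYP-D3(BJ)/def2-SVP to B3LYP-D3(BJ)/def2-TZVP//B3LYP-D3(BJ)/def2-SVP raises the barrier, counted from the reactant at its lowest located minimum, by 1.4 kcal/mol. Next, in electronic energy in the gas phase, the change from B3LYP-D3(BJ)/def2-SVP to M06-2X/6-311+G(d,p)//B3LYP-D3(BJ)/def2-SVP raises the barrier, counted from the reactant at its lowest located minimum, by 3.1 kcal/mol. Then, in electronic energy in the gas phase, the change from B3LYP-D3(BJ)/def2-SVP to ωB97X-D/def2-TZVP//B3LYP-D3(BJ)/def2-SVP raises the barrier, counted from the reactant at its lowest located minimum, by 2.9 kcal/mol.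

Last on the barrier: what does a continuum medium do to it? Four variants go in my notes. To begin, going from the gas phase to a conductor-like polarizable continuum model of acetonitrile at B3LYP-D3(BJ)/def2-SVP, in electronic energy, moves the barrier, counted from the reactant at its lowest located minimum, by 0.2 kcal/mol, which counts as about the same. Next, going from the gas phase to the SMD (solvation model based on density) continuum model of acetonitrile at B3LYP-D3(BJ)/def2-SVP, in electronic energy, moves the barrier, counted from the reactant at its lowest located minimum, by 0.1 kcal/mol, which counts as about the same. Then, going from the gas phase to a conductor-like polarizable continuum model of toluene at B3LYP-D3(BJ)/def2-SVP, in electronic energy, moves the barrier, counted from the reactant at its lowest located minimum, by 0.1 kcal/mol, which counts as about the same. Finally, going from the gas phase to the SMD (solvation model based on density) continuum model of toluene at B3LYP-D3(BJ)/def2-SVP, in electronic energy, moves the barrier, counted from the reactant at its lowest located minimum, by 0.1 kcal/mol, which counts as about the same.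

One question remains: where does the step lead?

The step comes with a reaction energy of 4.1 kcal/mol in electronic energy between the minima at the two ends of the path at B3LYP-D3(BJ)/def2-SVP in the gas phase.

It also comes with a reaction energy of 4.3 kcal/mol in electronic energy between the minima at the two ends of the path at ωB97M-V/def2-TZVP//B3LYP-D3(BJ)/def2-SVP in the gas phase.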